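`CC(=O)[CH:6]=[N+:9]=[N-:5].CN(C)[CH:7]=[CH2:1]`

I start with the ring. Five atoms take part: C6, N9 and N5 from `CC(=O)[CH:6]=[N+:9]=[N-:5]`, C7 and C1 from `CN(C)[CH:7]=[CH2:1]`. At the saddle point these reacting atoms form a ring of five, and the acetyl carbonyl group is s-trans to the reacting C6-N9 double bond.

Now the ends. C6 carries the acetyl group. N5 is the terminal nitrogen, drawn with the negative charge, and N9 between them is drawn with the positive one. On the alkene, C7 carries the dimethylamino group and C1 is the methylene end. C6-C1 forms. N5-C7 forms. That settles which end meets which: the carbon with the acetyl group goes to the methylene carbon, the terminal nitrogen to the carbon with the amino group.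

What is left inside? C6-N9 drops to a single bond. C1-C7 drops to a single bond. The product is `CC(=O)[C@H:6]1[N:9]=[N:5][C@H:7](N(C)C)[CH2:1]1`, a five-membered ring as drawn, with both formal charges gone.

I have the step. Now I need an energy, and with it a convention: the level is B3LYP-D3(BJ)/def2-SVP in the gas phase and the energies are given in electronic energy, unless something else is named; a barrier is counted from the separated molecules. The saddle point and the minima on both sides were optimised at that level. Every other level is a single point on those geometries.

My questions are these. How high is the barrier at the geometry's own level? What does the dispersion term do to it? What does each of the two other levels do to it?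

I take the shifts before the barriers. Dispersion comes up at once, with the same basis set kept: at B3LYP-D3(BJ)/def2-SVP, in electronic energy, the D3(BJ) dispersion term lowers the barrier, counted from the separated molecules, by 7.7 kcal/mol. Next I keep the basis set and go to another level: in electronic energy in the gas phase, the change from B3LYP-D3(BJ)/def2-SVP to ωB97X-D/def2-SVP//B3LYP-D3(BJ)/def2-SVP raises the barrier, counted from the separated molecules, by 3.2 kcal/mol. Then the last one on my list: in electronic energy in the gas phase, the change from B3LYP-D3(BJ)/def2-SVP to ωB97X-D/6-311+G(d,p)//B3LYP-D3(BJ)/def2-SVP raises the barrier, counted from the separated molecules, by 3.4 kcal/mol.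

Now the barriers themselves, all four side by side: on the geometries optimised at B3LYP-D3(BJ)/def2-SVP, the saddle point's and those of the minima on both sides, the barrier in electronic energy above the separated molecules in the gas phase comes to 17.8 kcal/mol at B3LYP-D3(BJ)/def2-SVP, 25.6 kcal/mol at B3LYP/def2-SVP, 21.3 kcal/mol at ωB97X-D/6-311+G(d,p) and 21.0 kcal/mol at ωB97X-D/def2-SVP.

The reaction energies get the same walk. For the geometry's own level the calculation finds a reaction energy of -22.7 kcal/mol in electronic energy between the separate, relaxed molecules of the two sides at B3LYP-D3(BJ)/def2-SVP in the gas phase. With the dispersion term left out I get a reaction energy of -15.9 kcal/mol in electronic energy between the separate, relaxed molecules of the two sides at B3LYP/def2-SVP//B3LYP-D3(BJ)/def2-SVP in the gas phase. The third level yields a reaction energy of -30.4 kcal/mol in electronic energy between the separate, relaxed molecules of the two sides at ωB97X-D/def2-SVP//B3LYP-D3(BJ)/def2-SVP in the gas phase. The fourth comes out with a reaction energy of -29.0 kcal/mol in electronic energy between the separate, relaxed molecules of the two sides at ωB97X-D/6-311+G(d,p)//B3LYP-D3(BJ)/def2-SVP in the gas phase.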